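`c1ccc(C[C:4](Cc2ccccn2)=[O+:8][O-:9])nc1`

C4-O9 and C4-O8 are the two bonds to watch, so begin by reading them in the whole step, `c1ccc(C[C:4](Cc2ccccn2)=[O+:8][O-:9])nc1>>c1ccc(C[C:4]2(Cc3ccccn3)[O:9][O:8]2)nc1`. The reactant is `[O-][O+]=C(Cc1ccccn1)Cc1ccccn1` and the product is `c1ccc(CC2(Cc3ccccn3)OO2)nc1`.

The step drawn here, read from left to right, is a closure of a carbonyl oxide to a dioxirane.

What has to be made? C4-O9 forms, and it is the one new bond on the product side. What has to be given up? C4-O8 drops to a single bond, and no link between two atoms is gone from the drawing.

How many molecules stand on each side? One on the left and one on the right, built from the same atoms. The reactant is neutral overall and carries two formal charges: a plus on O8 and a minus on O9. What becomes of them? The product is drawn with no formal charge on any atom. O9 is drawn with one bond on the left and two on the right, while O8 is drawn with three bonds' worth on the left and two on the right. C4 has a double bond on the left and four single bonds on the right.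

How large is the new ring? It has three members, one carbon and two oxygens.

What sits at C4? Two identical groups, each a methylene that links C4 to a pyridine ring at the carbon next to the ring nitrogen. O8 and O9 carry no substituent.

A single level serves throughout, B3LYP-D3(BJ)/def2-SVP in the gas phase, for geometries and harmonic frequencies too; the class is one in which one molecule becomes another; both reaction energies are taken between the reactant and the product, each at its lowest located minimum, the reactant side's energy being taken off the product side's; free energies are for ideal gases at 298.15 K, each species at 1 atm; the entropy term of a correction is minus that temperature times the change of entropy, so a loss of entropy gives it a plus sign.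

In electronic energy the reaction energy is -18.5 kcal/mol, in free energy -17.3 kcal/mol: this step's correction comes to +1.2 kcal/mol.

By itself the entropy term is +0.7 kcal/mol: no molecule is gained or lost, so almost none of the free motion becomes vibration, or vibration free motion; the remaining +0.5 kcal/mol of the correction comes from zero-point energy and thermal enthalpy.

Over all 17,607 computed steps in which one molecule becomes another, whatever their class, none larger than 26 non-hydrogen atoms, the corrections have their median at +0.1 kcal/mol; -1.6 kcal/mol to +3.1 kcal/mol holds four in five; without a class to go by, the rule by the count of molecules gives the estimate: the electronic reaction energy itself, with a margin of 3.0 kcal/mol.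

Counting this class alone, 32 steps give a median correction of +1.1 kcal/mol, four in five between +0.3 kcal/mol and +1.6 kcal/mol; the step told here stands inside that range.

With the class known, add 1.1 kcal/mol to a further step's electronic reaction energy to get the one in free energy, with a margin of 0.8 kcal/mol (how far that range reaches from its median: at least four in five of the counted steps stay within that margin); both margins are on the correction between the two kinds of energy, neither on the level's own error; a class whose margin is over half of its median (0.8 kcal/mol on 1.1 kcal/mol) settles the correction's sign in four cases of five and leaves its size between +0.3 kcal/mol and +1.6 kcal/mol: the sign carries over, the amount does not.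

Worked on this step, the rule by the count of molecules keeps -18.5 kcal/mol; the calculation has -17.3 kcal/mol; the two lie 1.2 kcal/mol apart, inside the count's margin of 3.0 kcal/mol.

The class's rule on this step: -18.5 kcal/mol plus 1.1 kcal/mol gives -17.4 kcal/mol, which lies 0.1 kcal/mol from the computed -17.3 kcal/mol, inside the class's margin of 0.8 kcal/mol; on this step the class's rule is the closer of the two.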